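`O=c1o[cH:3][cH:4][cH:7][c:2]1C(F)(F)F.Br[C:1]#[CH:6]>>O=C1O[C@@H:3]2[CH:4]=[CH:7][C@@:2]1(C(F)(F)F)[C:1](Br)=[CH:6]2`

`O=c1o[cH:3][cH:4][cH:7][c:2]1C(F)(F)F.FC(F)(F)[C:1]#[CH:6]>>O=C1O[C@@H:3]2[CH:4]=[CH:7][C@@:2]1(C(F)(F)F)[C:1](C(F)(F)F)=[CH:6]2`

The pair shown is made of two reactions of a single class: each time, from left to right as drawn, a Diels-Alder reaction of a 2-pyrone with an alkyne.

The bromo member and the trifluoromethyl member differ at a single position: C1 of the alkyne carries a bromine atom in the bromo member and a trifluoromethyl group in the trifluoromethyl member. On the left-hand side of each reaction stand two molecules. One is the same in both members: a six-membered pyrone ring made up of the ring oxygen, the carbonyl carbon, C2, C7, C4 and C3, with a trifluoromethyl group on C2. The other is the alkyne, with C1 triply bonded to C6 and a hydrogen on C6. On the right-hand side stands one bicyclic molecule, in which the bridgeheads C2 and C3 are joined by three two-atom bridges: the ring oxygen with the carbonyl carbon, C4 with C7, and C6 with C1. Two bonds are new on that side: C2-C1 and C3-C6. The double bonds C2-C7 and C4-C3 are gone, each dropping to a single bond, and C7-C4 rises to a double bond. The triple bond C1-C6 is a double bond on the right-hand side. The changed group sits on a reacting atom on both sides: on the left-hand side on C1, the alkyne carbon that bonds to C2, and on the right-hand side on the same C1, now next to C2 and C6.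

A difference of 1.0 kcal/mol or less is too close to call; above that, the lower reaction energy is the more negative or less positive one; gas phase and electronic energy are common to the four reaction energies; reactants and products keep the structures optimised at B3LYP-D3(BJ)/def2-SVP, at whichever level their energy is computed; one definition serves both members: right-hand side less left-hand side, taken between the separate, relaxed molecules of the two sides.

At B3LYP-D3(BJ)/def2-SVP, -39.9 kcal/mol is computed as the reaction energy of the bromo member, -39.7 kcal/mol as that of the trifluoromethyl member; the two differ by 0.2 kcal/mol: too close to call.

At ωB97M-V/def2-TZVP the reaction energy of the bromo member is -42.0 kcal/mol and that of the trifluoromethyl member -40.9 kcal/mol: the bromo member is lower in reaction energy by 1.1 kcal/mol.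

Run the trifluoromethyl member's reaction forwards and the bromo member's backwards, on paper: the energy of that exchange is the trifluoromethyl member's reaction energy less the bromo member's.

As the level changes, the bromo member's reaction energy shifts by -2.1 kcal/mol, the trifluoromethyl member's by -1.2 kcal/mol; the difference was +0.2 kcal/mol and becomes +1.1 kcal/mol: a change of 0.9 kcal/mol.

From 315 reactions of this class 533 pairs were formed and counted: the median shift of a reaction energy is 1.9 kcal/mol in size, the median change of a difference 0.4 kcal/mol; eight in ten differences change by 0.9 kcal/mol or less; of 414 pairs with a lower member at B3LYP-D3(BJ)/def2-SVP, that member is still the lower at ωB97M-V/def2-TZVP in 391, the other one in none, and the call is too close in 23; this pair is one of the pairs counted for the class.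

For one more pair from the class, estimate the difference at ωB97M-V/def2-TZVP by the one at B3LYP-D3(BJ)/def2-SVP; eight times out of ten the two lie within 0.9 kcal/mol; the lower member stays the lower in 391 of 414 pairs that can be ranked; one reaction energy alone shifts by 1.9 kcal/mol in the median, at least double the 0.4 kcal/mol of a difference; what is measured is the change of level, not the error of either level.

In this pair the difference changes by 0.9 kcal/mol, within the rule's 0.9 kcal/mol; no ranking can be given at B3LYP-D3(BJ)/def2-SVP; at ωB97M-V/def2-TZVP the bromo member is the lower.

How often such an estimate holds was counted on some computed cases of the class; for further cases it may hold less often.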